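As drawn, the two reactions share ethene, `C=C`, and differ in the partner that carries the hydroxyl group: `C[OH:3]` in the methyl member and `N[OH:3]` in the amino member. The varied group sits directly on O3, an atom that gives up one bond and receives another. In each case the labelled scheme, `C[OH:3].C=[CH2:8]>>C=[CH:8][O:3]C.[H][H]` for the methyl member, has four bonds changing. O3-C8 forms and H3-H8 forms, while C8-H8 breaks and O3-H3 breaks. The four reacting atoms make up a four-membered ring at the saddle point, and the products are a vinyl ether and dihydrogen.

From the structures alone, the forecaster reasoned that the ring common to both members would make both barriers very high. It reasoned that any difference would come from what the group does to the oxygen. The nitrogen lone pair next to the oxygen was expected to push the oxygen lone pairs up in energy, and that should make the oxygen a better donor toward the vinylic carbon. The same repulsion was expected to weaken the bond from oxygen to its hydrogen. The methyl group, in the forecaster's view, would offer nothing of that kind.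

A word on conventions comes before the energies: what follows is electronic energy at B3LYP-D3/TZVP in the gas phase wherever nothing else is named, with each barrier counted from the separate reactants, each as the data set optimised it on its own. The energies are the RGD1 data set's own, at B3LYP-D3/TZVP; the set assigned each saddle point to its reaction with a trained classifier and reports no path followed from any of them at a DFT level; bond orders and charges are ours, at B3LYP-D3(BJ)/def2-SVP on the data set's geometries. On the two barriers, the calculation gives this result: the barrier in electronic energy at B3LYP-D3/TZVP in the gas phase (above the separate reactants, each as the data set optimised it on its own) of the amino member and that of the methyl member lie 0.3 kcal/mol apart, which counts as about the same. On which member has the advantage: the blind forecast that the amino member would have the lower barrier does not hold: the barrier in electronic energy at B3LYP-D3/TZVP in the gas phase (above the separate reactants, each as the data set optimised it on its own) for the methyl member, 92.6 kcal/mol, and that for the amino member, 92.3 kcal/mol, are about the same.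

The saddle points can then be set side by side, with the note that bond orders are Wiberg bond orders in the IAO basis and charges are IAO charges, at B3LYP-D3(BJ)/def2-SVP on the data set's geometries. The group stands on O3. The bond to ask about next is O3-H3, where the calculation finds that O3-H3 at the transition state of the methyl member, 1.15 Å, is shorter than that bond at the transition state of the amino member, 1.20 Å. For the hydrogen pair, H3-H8 at the transition state of the amino member, 1.12 Å, is shorter than that bond at the transition state of the methyl member, 1.16 Å, and for the bond from carbon, C8-H8 at the transition state of the methyl member, 1.50 Å, is longer than that bond at the transition state of the amino member, 1.45 Å. Several quantities are unmoved by the change: the two members are about the same in the O3-C8 distance and the charge on H3, all at the transition state. Within the methyl member, O3-C8 is further along than H3-H8 at the transition state of the methyl member, and O3-C8 is further along than O3-H3 at the transition state of the methyl member. Within the amino member, O3-C8 is further along than H3-H8 at the transition state of the amino member, and at the transition state of the amino member, H3-H8 is less advanced than C8-H8. As to position, the transition state is central in both members.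

The charges on the reacting atoms come next. On the substituted oxygen, the charge on O3 at the transition state of the amino member, -0.29 e, is more positive than that at the transition state of the methyl member, -0.34 e. On the hydrogen attached to carbon in the reactant, the charge on H8 at the transition state of the methyl member, -0.16 e, is more negative than that at the transition state of the amino member, -0.09 e. For the product side, the calculation finds that the reaction energy in electronic energy at B3LYP-D3/TZVP in the gas phase (between the molecules of the two sides, each as the data set optimised it on its own) for the amino member, 15.0 kcal/mol, is higher than that for the methyl member, 12.8 kcal/mol.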